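Let us start with what hangs on each atom. On the left stands `CCC[C:2]#[N+:1][N-:8]C`. A propyl chain sits on C2, N1 carries no group of its own and stands between C2 and N8, and a methyl group sits on N8. As drawn, N1 bears the formal positive charge and N8 the formal negative charge. Its partner is `N#CC[N:4]=[CH2:9]`. A cyanomethyl group sits on N4, and C9 is a methylene end with two hydrogens, joined to N4 by a double bond. The cyano group is linked to N4 through one carbon. On the right we draw `CCC[C:2]1=[N:1][N:8](C)[CH2:9][N:4]1CC#N`.

The step drawn here, read from left to right, is a 1,3-dipolar cycloaddition of a nitrile imine to an imine.

Let us walk round the right-hand structure. C2 is joined to N1, N1 to N8, N8 to C9, C9 to N4, and N4 back to C2. That makes a five-membered ring as drawn, and the propyl chain, the methyl group and the cyanomethyl group all stay on the atoms that carried them on the left. Two bonds form, C2-N4 and N8-C9. C2-N1 is drawn triple on the left and double on the right, and N4-C9 drops to a single bond.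

Two conventions go on the board now. Unless the sentence names something else, read every energy as electronic energy at B3LYP-D3(BJ)/def2-SVP in the gas phase and every barrier as measured from the complex of the two partners. Also, the bond orders are of Wiberg's kind, in the IAO basis.

We have a path to walk, from the two molecules to the ring. Where on that path does the transition state lie? The transition state comes at 36% of the stretch of the path in which the bonds change. How far have C2-N4 and N8-C9 come there, in bond order? The two forming bonds have made 25% of their change in bond order at the transition state, on average: by that measure (under 40% early, over 60% late) it is early; where it lies on the way, in per cent of the stretch, is another measure. And how high does the transition state stand? The calculation gives an 8.1 kcal/mol barrier above the complex of the two partners, in electronic energy at B3LYP-D3(BJ)/def2-SVP in the gas phase. A second level of theory gives a 9.2 kcal/mol barrier above the complex of the two partners, in electronic energy at ωB97M-V/def2-TZVP//B3LYP-D3(BJ)/def2-SVP in the gas phase.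

Along the path the bonds change in one stage. Now we turn our eyes to C2-N4 and N8-C9 along the calculated path: once 51% of the stretch of the path in which the bonds change lies behind, the electronic energy at B3LYP-D3(BJ)/def2-SVP in the gas phase has come to 5.1 kcal/mol above the complex of the two partners; C2-N4 measures 2.16 Å (bond order 0.42), N8-C9 measures 1.92 Å (0.55). Staying with C2-N4 and N8-C9, we take a second look: once 97% of that stretch lies behind, the energy has come to -40.5 kcal/mol; C2-N4 measures 1.53 Å (bond order 0.97), N8-C9 measures 1.47 Å (0.97).

The point at 97% of that stretch is not the path's end: its energy stands 11.8 kcal/mol above the minimum at the product end of the path. The whole step has a reaction energy that comes to -52.3 kcal/mol between the minima at the two ends of the path, in electronic energy at B3LYP-D3(BJ)/def2-SVP in the gas phase.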